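A pyridine ring sits on one of the two reacting carbons, and you can read that straight off the drawing: `c1cc([C@@H:5]2[CH:10]=[CH:4][CH2:3][CH:1]=[CH:8]2)ccn1>>c1cc(-[c:5]2[cH:10][cH:4][cH:3][cH:1][cH:8]2)ccn1.[H][H]`. The step drawn here, read from left to right, is a loss of dihydrogen from a cyclohexa-1,4-diene to an arene.

What is the reactant? It has a six-membered carbon ring with two double bonds, C10-C4 and C1-C8, and two saturated carbons, C5 and C3. What does C5 carry? It bears the pyridine ring, attached through the ring carbon opposite the nitrogen, and one hydrogen, H5. Its ring neighbours are C10 and C8, each a doubly bonded carbon with one hydrogen. And C3? It is a methylene carbon with two hydrogens, H3 and a second one that has no label. Its ring neighbours are C4 and C1, again doubly bonded carbons with one hydrogen each. You walk three bonds from C5 to C3 along either side of the ring, through C10 and C4 on one side and through C8 and C1 on the other.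

Which bonds change? Two bonds break, H5-C5 and C3-H3, one on each saturated carbon, and one bond forms, H5-H3, between the two hydrogens. Within the ring, C5-C10, C5-C8, C4-C3 and C3-C1 gain double-bond character, and C10-C4 and C1-C8 give up double-bond character. The link from C5 to the pyridine ring is a single bond on both sides of the arrow.

What is new in the product, `[cH:3]1[cH:4][cH:10][c:5](-c2ccncc2)[cH:8][cH:1]1`? A benzene ring, in which C5 bears the pyridine ring and no hydrogen and C3 bears one hydrogen; beside it stands a molecule of dihydrogen made of H5 and H3.

Electronic energies in the gas phase, barriers from the reactant at its lowest located minimum; both levels on geometries from B3LYP-D3(BJ)/def2-SVP. +3.4 kcal/mol: by so much this step's barrier moves from B3LYP-D3(BJ)/def2-SVP, 45.3 kcal/mol, to ωB97M-V/def2-TZVP, 48.7 kcal/mol. Eight of ten of the 73 steps of its class computed alike show a move between +3.2 kcal/mol and +4.0 kcal/mol, with a median of +3.6 kcal/mol: this step lies inside that span. For a next step of this class computed alike: add the class's median to the barrier at B3LYP-D3(BJ)/def2-SVP and allow for 0.4 kcal/mol: in eight of ten or more of these steps the sum lay that near the barrier at ωB97M-V/def2-TZVP. On this step itself 45.3 kcal/mol with the median added gives 48.9 kcal/mol, 0.2 kcal/mol from the 48.7 kcal/mol at ωB97M-V/def2-TZVP: within that allowance; taken as it is, the barrier at B3LYP-D3(BJ)/def2-SVP misses that at ωB97M-V/def2-TZVP by 3.4 kcal/mol; this step is one of the 73 steps counted.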